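In `Clc1ccc([C:6]#[N+:5][S-:3])cc1.c1coc([C:7]#[CH:9])n1>>Clc1ccc(-[c:6]2[n:5][s:3][cH:9][c:7]2-c2ncco2)cc1` the forecaster thought first of the five-membered ring that should close.

The step drawn here, read from left to right, is a 1,3-dipolar cycloaddition of a nitrile sulfide to an alkyne.

Partner A is `[S-:3][N+:5]#[C:6]c1ccc(Cl)cc1`, which bears S3, N5 and C6, and partner B is `[CH:9]#[C:7]c1ncco1`, which bears C7 and C9. C6 carries the chlorophenyl ring. C7 carries the oxazole ring, and C9 carries the hydrogen of the terminal alkyne. The two bonds that form are C6-C7 and S3-C9, and the ring of the product runs through C6, N5, S3, C9 and C7.

What should the two distances be at the transition state? The forecaster reasoned that sulfur was a large, soft atom. It argued that the orbital of S3 reached farther than that of a carbon atom. Bonding at sulfur should therefore begin at a longer distance. The forecaster expected S3-C9 to stand notably longer than C6-C7, and it guessed a value for each.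

How high should the barrier be, and where on the path should the transition state lie? The forecaster judged the dipole of partner A to be reactive and short-lived. It reasoned that this reactivity should keep the barrier down. It also reasoned that the large release of energy on closing the ring should push the transition state toward the reactant side. The forecaster expected an early transition state.

What does the saddle point look like? The calculation locates it with a single imaginary frequency of 381i cm-1. Of the stretching of the two forming bonds in the imaginary mode, C6-C7 makes up 72%. Along the path the bonds change in one stage.

Now the carbon-carbon contact. The optimised saddle point has C6-C7 measuring 2.40 Å at the transition state. The forecast of 2.25 Å for C6-C7 came out 0.15 Å too short, which counts as a hit. The closed ring has C6-C7 measuring 1.45 Å at the product end of the path.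

The sulfur-carbon contact comes next, where the same structure shows S3-C9 measuring 2.51 Å at the transition state. The forecast of 2.55 Å for S3-C9 came out 0.04 Å too long, which counts as a hit. In the finished ring the path arrives at S3-C9 measuring 1.71 Å at the product end of the path.

What does the climb cost, and what does the whole step release? Unless something else is named, an energy here is an electronic energy at ωB97M-V/def2-TZVP on geometries from B3LYP-D3(BJ)/def2-SVP in the gas phase, and a barrier is counted from the complex of the two partners. The step as a whole carries a reaction energy in electronic energy between the minima at the two ends of the path at ωB97M-V/def2-TZVP//B3LYP-D3(BJ)/def2-SVP in the gas phase that comes to -80.6 kcal/mol. The climb to the saddle point is a barrier in electronic energy above the complex of the two partners at ωB97M-V/def2-TZVP//B3LYP-D3(BJ)/def2-SVP in the gas phase that comes to 15.5 kcal/mol. The blind forecast of 11.0 kcal/mol for the barrier in electronic energy above the complex of the two partners at ωB97M-V/def2-TZVP//B3LYP-D3(BJ)/def2-SVP in the gas phase came out 4.5 kcal/mol too low.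

Which way does charge move as the partners meet? On the frontier orbitals, the gap from the HOMO of partner A to the LUMO of partner B at B3LYP-D3(BJ)/def2-SVP, 4.5 eV, and the gap from the HOMO of partner B to the LUMO of partner A at B3LYP-D3(BJ)/def2-SVP, 4.7 eV, are about the same. Charges are IAO charges and bond orders are Wiberg bond orders in the IAO basis, at B3LYP-D3(BJ)/def2-SVP. Partner A has given up 0.14 e of charge at the transition state, and partner B has taken up 0.14 e of charge at the transition state. The sulfur atom carries a charge of -0.10 e on S3 at the reactant end of the path and a charge of 0.09 e on S3 at the transition state.

How far have the bonds come at the saddle point? The calculation shows C6-C7 with a bond order of 0.20 and S3-C9 with a bond order of 0.32. Two of the bonds that carry over into the ring stand with C6-N5 with a bond order of 2.19 and C7-C9 with a bond order of 2.51. C6-C7 stands at 16% of its change in bond order, and S3-C9 stands at 26% of its change in bond order. On average the two forming bonds stand at 21% of their change in bond order.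

The blind forecast that the transition state would be early holds: the transition state is early.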